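Start with what sits on the reacting atoms in `C[N:2]1[C:10](=[O:4])[C:3](=O)[C:5](Cl)=[C:1]1c1ccc(Br)cc1`. The ring has five atoms: N2, C10, C3, C5 and C1. N2 carries a methyl group, and C10 carries O4 as a carbonyl oxygen. C3 is the neighbouring carbonyl carbon, so the two carbonyls stand side by side. C5 carries the chlorine and sits between C3 and C1. C1 carries the group that varies, and it shares the ring's double bond with C5. N2 and C1 are bonded, so the methyl and the varied group stand on adjacent ring atoms.

The step as drawn for this member is `C[N:2]1[C:10](=[O:4])[C:3](=O)[C:5](Cl)=[C:1]1c1ccc(Br)cc1>>C/[N:2]=[C:1](\c1ccc(Br)cc1)[C:5](Cl)=[C:3]=O.[C-:10]#[O+:4]`. Two bonds break, N2-C10 and C10-C3, and both belong to C10, so C10 leaves with O4 as carbon monoxide, `[C-]#[O+]`. The rest opens into a chain, `C/[N:2]=[C:1](/[C:5](Cl)=[C:3]=O)c1ccc(Br)cc1`. In that chain N2-C1 rises to a double bond, C5-C1 drops to a single bond and C3-C5 rises to a double bond, while in the carbon monoxide C10-O4 rises to a triple bond. That makes an imine at C1 and a ketene at C3, with the chlorine still on C5. The methyl stays on N2 and the varied group stays on C1.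

All four members share the ring, the methyl and the chlorine. What differs is the group on C1, which sits directly on a carbon of the reacting ring. Three members form one group as drawn, with a phenyl ring bonded to C1 through a ring carbon and a substituent para to that bond. These are the 4-bromophenyl member shown above, the 4-(methoxycarbonyl)phenyl member `COC(=O)c1ccc([C:1]2=[C:5](Cl)[C:3](=O)[C:10](=[O:4])[N:2]2C)cc1` and the 4-acetylphenyl member `CC(=O)c1ccc([C:1]2=[C:5](Cl)[C:3](=O)[C:10](=[O:4])[N:2]2C)cc1`. Bromine sits directly on the phenyl ring, while the ester and acetyl groups are attached through a carbonyl carbon. The (trimethylsilyl)methyl member `C[N:2]1[C:10](=[O:4])[C:3](=[O:8])[C:5](Cl)=[C:1]1C[Si](C)(C)C` stands apart, with no ring on C1. Its C1 is bonded to N2, C5 and a methylene carbon, and that methylene carbon is bonded to a silicon with three methyl groups.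

What would one expect from these drawings alone? The forecaster reasoned that electrons would flow from nitrogen toward the departing carbonyl. The forecaster pictured positive character shared over N2 and C1 at the transition state. The forecaster pictured negative character on C3 and its oxygen. Anything that steadies positive charge at C1 should lower the barrier, and anything that pulls electrons from the C1 to N2 unit should raise it. The forecaster argued that the carbon-silicon bond of the (trimethylsilyl)methyl group could feed electrons into C1. The forecaster mistakenly assumed that this reactant would lack push-pull stabilisation and so would start relatively high in energy; in fact N2 donates through the ring's double bond into the C3 carbonyl in all four members. The forecaster expected that this member would have the lowest barrier. The forecaster assumed that all three aryl groups would conjugate with the forming imine to a similar degree. The order among them should then follow the para substituent. The forecaster judged bromine a weak withdrawer that would disturb the transition state least. The ester and acetyl groups were expected to withdraw strongly and raise the barrier. The forecaster judged the acetyl ketone the slightly stronger acceptor of the two, so the 4-acetylphenyl member should sit at the top, just above the 4-(methoxycarbonyl)phenyl member.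

Time for energies. Barriers are counted from the reactant at its lowest located minimum; unless something else is named they are given in electronic energy, in the gas phase, at ωB97M-V/def2-TZVP//B3LYP-D3(BJ)/def2-SVP.

On the barriers: the blind forecast that the barriers would rise in the order the (trimethylsilyl)methyl member, the 4-bromophenyl member, the 4-(methoxycarbonyl)phenyl member and the 4-acetylphenyl member does not hold: in rising order of the barrier in electronic energy above the reactant at its lowest located minimum at ωB97M-V/def2-TZVP//B3LYP-D3(BJ)/def2-SVP in the gas phase: the 4-acetylphenyl member, 47.3 kcal/mol, and the 4-(methoxycarbonyl)phenyl member, 47.4 kcal/mol, and the 4-bromophenyl member, 47.4 kcal/mol, about the same; the (trimethylsilyl)methyl member, 49.4 kcal/mol. The spread across the series comes to a range of 2.1 kcal/mol between the lowest and the highest value of the barrier in electronic energy above the reactant at its lowest located minimum at ωB97M-V/def2-TZVP//B3LYP-D3(BJ)/def2-SVP in the gas phase in the series.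

Which other quantity moves from member to member? Take the reaction energy. In rising order of the reaction energy in electronic energy between the separate, relaxed molecules of the two sides at ωB97M-V/def2-TZVP//B3LYP-D3(BJ)/def2-SVP in the gas phase: the 4-(methoxycarbonyl)phenyl member, 36.0 kcal/mol, and the 4-acetylphenyl member, 36.0 kcal/mol, and the 4-bromophenyl member, 36.0 kcal/mol, about the same; the (trimethylsilyl)methyl member, 38.7 kcal/mol.

Next comes the geometry at the saddle point. C10 is the atom that loses both bonds. The distances to look at are N2-C10 and C10-C3. In rising order of the length of C10-C3 at the transition state: the 4-acetylphenyl member, 2.30 Å, and the 4-(methoxycarbonyl)phenyl member, 2.31 Å, and the 4-bromophenyl member, 2.31 Å, about the same; the (trimethylsilyl)methyl member, 2.42 Å. For the other bond, the optimised structures have an N2-C10 distance of 2.16 Å at the transition state of the 4-bromophenyl member and an N2-C10 distance of 2.16 Å at the transition state of the 4-(methoxycarbonyl)phenyl member. The remaining two have an N2-C10 distance of 2.16 Å at the transition state of the 4-acetylphenyl member and an N2-C10 distance of 2.17 Å at the transition state of the (trimethylsilyl)methyl member.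

Distance is one measure of the breaking bonds, and bond order is another. Bond orders are Wiberg bond orders in the IAO basis, at B3LYP-D3(BJ)/def2-SVP. Pick one aryl member and then the (trimethylsilyl)methyl member. N2-C10 stands at 78% of its change in bond order at the transition state of the 4-bromophenyl member, and C10-C3 stands at 76% of its change in bond order. Over to the other one: N2-C10 stands at 78% of its change in bond order at the transition state of the (trimethylsilyl)methyl member, and C10-C3 stands at 81% of its change in bond order. The transition state is late in all four members.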